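Exam question: in the step `C[N+:4](C)([CH2-:7])[CH2:8][CH2:9]C(F)(F)F>>C[N:4](C)[CH3:7].FC(F)(F)[CH:9]=[CH2:8]`, which bonds are made and broken, what is each molecule, and how large is the correction on its reaction energy?

H9-C7 has to form, and H9-C9 and C8-N4 have to break.

The step drawn here, read from left to right, is an alpha',beta elimination of a free ammonium ylide over five centres, the ylide carbon taking the beta hydrogen, giving an alkene and a tertiary amine.

The one molecule on the left, `[CH2-:7][N+:4](C)(C)[CH2:8][CH2:9]C(F)(F)F`, is an ammonium ylide: N4 carries the formal positive charge and C7, a methylene carbon, carries the formal negative charge. The chain of reacting atoms in it runs from C7 through N4, C8 and C9 to H9. C8 is a methylene carbon, and C9 carries the trifluoromethyl group along with H9.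

On the right stand two neutral molecules. One of them, `C[N:4](C)[CH3:7]`, is trimethylamine: N4 is its nitrogen, with no formal charge, and C7, now holding the former H9, is one of its three methyl groups. The other, `[CH2:8]=[CH:9]C(F)(F)F`, is trifluoropropene, with C8 as its methylene end and C9 as the inner alkene carbon. C9-C8 rises to a double bond.

Each reaction energy is the difference between the separate, relaxed molecules of the two sides: what the product side has, less what the reactant side has; the class is one in which one molecule becomes two; geometries, harmonic frequencies and energies are all computed at B3LYP-D3(BJ)/def2-SVP in the gas phase; 298.15 K, every species an ideal gas at 1 atm. The electronic reaction energy of this step, -38.6 kcal/mol, becomes -53.5 kcal/mol in free energy: the correction amounts to -14.9 kcal/mol. By itself the entropy term is -12.7 kcal/mol: each of the two products has translation and rotation of its own, where the one reactant had a single share; beside the entropy term stands -2.2 kcal/mol of zero-point energy and thermal enthalpy. Taking every class together, over 8,144 computed steps in which one molecule becomes two, none larger than 24 non-hydrogen atoms, the corrections centre on a median of -15.1 kcal/mol, with four in five between -17.1 kcal/mol and -13.3 kcal/mol; for a step whose class is not counted, that gives: electronic reaction energy less 15.1 kcal/mol, margin 2.0 kcal/mol. That margin comes from the steps counted, most of which lose a small molecule, and does not hold for every class: many steps that split a molecule take off about 18 kcal/mol. Narrowed to this class (34 counted steps) the median correction is -14.8 kcal/mol and four in five fall between -15.4 kcal/mol and -14.6 kcal/mol; this step lies inside that range. Knowing the class sharpens the estimate: take 14.8 kcal/mol off the electronic reaction energy of a further step to reach the one in free energy, margin 0.6 kcal/mol (how far that range reaches from its median); the margins told here describe the correction's spread, not the reaction energy's accuracy. Worked on this step, the rule by the count of molecules gives -53.7 kcal/mol; computed: -53.5 kcal/mol; 0.2 kcal/mol apart, inside the count's margin of 2.0 kcal/mol. With the class known, -38.6 kcal/mol less 14.8 kcal/mol comes to -53.4 kcal/mol, which leaves 0.1 kcal/mol to the computed -53.5 kcal/mol, inside the class's margin of 0.6 kcal/mol; here the class's rule comes nearer.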